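Bonds to make, bonds to break: you read them off the reaction as drawn, `[N-:1]=[N+:5]=[O:3].CC(=O)OC[C:2]1=[CH:9]CCC1>>CC(=O)OC[C@:2]12CCC[C@H:9]1[O:3][N:5]=[N:1]2`. The step drawn here, read from left to right, is a 1,3-dipolar cycloaddition of nitrous oxide to an alkene.

Which bonds are new? O3-C9 forms and N1-C2 forms: two new bonds, each between an end of the nitrous oxide and a carbon of the alkene. And what is broken? Nothing is drawn as breaking outright. C9-C2 drops to a single bond, and O3-N5 drops to a single bond. N1-N5 is drawn double on both sides of the arrow.

Now take the molecules one at a time. What is the small one? A chain of three atoms with N5 in the middle and both links drawn double. N5 carries the formal plus charge, N1 the formal minus charge, and O3 has no formal charge. The other molecule is an acetate ester built on a cyclopentene, a five-membered carbon ring with one double bond, the one between C2 and C9. C2 bears no hydrogen: it is joined to C9, to a ring methylene and to the methylene of the side chain, whose oxygen carries the acetyl group. C9 bears one hydrogen and is joined to C2 and to a ring methylene. The ester group has no atom among the bonds that change.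

Which end pairs with which carbon? O3 bonds to C9, the carbon with the hydrogen, and N1 bonds to C2, the carbon with the side chain.

What is new in the product is a ring running through C2, C9, O3, N5 and N1, fused to the carbon ring along C9-C2. It has no formal charges, and both C2 and C9 are drawn as stereocentres.

Both barriers count from the separated molecules, at B3LYP-D3(BJ)/def2-SVP, with geometries and harmonic frequencies of that level, as ideal gases at 298.15 K and 1 atm each; in this class two molecules meet at the saddle point. A Gibbs free energy of activation adds to the electronic barrier the changes in zero-point energy, thermal enthalpy and, times minus the temperature, entropy. The barrier goes from 19.6 kcal/mol in electronic energy to 32.0 kcal/mol in free energy: by +12.4 kcal/mol. By itself the entropy term is +12.3 kcal/mol: two molecules that moved freely are one unit at the saddle point, and that motion is now vibration. In the 76 reactions counted for this class the median correction is +12.0 kcal/mol, four in five from +11.7 kcal/mol to +12.3 kcal/mol; here it lies over that range. For a further reaction of the class: its electronic barrier plus 12.0 kcal/mol, margin 0.3 kcal/mol: enough in at least four of five counted reactions. Here: 31.6 kcal/mol by the sum, 32.0 kcal/mol by the calculation: 0.4 kcal/mol apart, outside the margin.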